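The step as drawn is `O[C@@:4]12CC[C@@H:1]1[CH2:8]2>>O[C:4]1=[CH:8][CH2:1]CC1`. A hydroxyl group sits on C4; next to it stand C1, which bears one hydrogen, and C8, a methylene carbon holding H8 and a second hydrogen. In this step, as in every member of its class, a carbon-hydrogen bond forms, a carbon-carbon bond breaks, a carbon-hydrogen bond breaks and a carbon-carbon single bond becomes a double bond; the members are steps that start from one molecule, all from two public data sets and recomputed here. Membership goes by the changing bonds and by which of them share an atom, not by what else the molecule bears; the largest member has 10 non-hydrogen atoms. The reactant `O[C@@:4]12CC[C@@H:1]1[CH2:8]2` is a bicyclic alcohol with five ring carbons. C4 and C1 are its bridgeheads, joined directly by the bond they share, and two further bridges link them: the one carbon C8 and a chain of two methylene groups. A three-membered ring of C4, C1 and C8 shares the C4-C1 bond with a four-membered ring. In this step C4-C1 breaks, and with it the bond common to both rings is lost. Two of the changes concern H8: C8-H8 breaks and C1-H8 forms, which puts H8 on the bridgehead C1. C4-C8, a side of the three-membered ring, rises to a double bond. At the saddle point the reacting atoms form a ring of four atoms. The product `O[C:4]1=[CH:8][CH2:1]CC1` is an enol with one five-membered ring: C4 bears the hydroxyl group and the double bond to C8, C8 bears one hydrogen, and C1 has become a methylene carbon holding the former H8. The two barriers are taken from the minimum at the reactant end of the path; one level serves throughout, B3LYP-D3(BJ)/def2-SVP in the gas phase, for geometries and harmonic frequencies too; in this class one molecule passes through the saddle point. A barrier with zero-point energy is the electronic barrier plus the change in the energy that vibrations retain at absolute zero. This step's barrier: 64.2 kcal/mol in electronic energy, 61.3 kcal/mol with zero-point energy; the correction is -2.9 kcal/mol. Over 270 counted steps of the class: a median correction of -3.7 kcal/mol, -5.7 kcal/mol to -2.9 kcal/mol for four in five; this step's correction lies at the upper end of that range. A margin of 2.0 kcal/mol around the electronic barrier less 3.7 kcal/mol took in at least four in five of these steps: keep it for a further step. Checked on this step itself: 60.5 kcal/mol from the rule, 61.3 kcal/mol from the calculation, a distance of 0.8 kcal/mol, inside the margin.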